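Right, structures first. The step as drawn: `C[N+:7](C)(C)[N-:6][C:4](=[O:2])[C:9]1(C(=O)C(F)(F)F)CC1>>C[N:7](C)C.O=C(C(F)(F)F)[C:9]1([N:6]=[C:4]=[O:2])CC1`. N7 carries three methyl groups and a formal plus charge. N6, bonded to it, carries a formal minus charge. N6 also sits on C4, the acyl carbon, and C4 bears O2 as a carbonyl oxygen. Next to C4 stands C9. C9 holds a second carbonyl, and that carbonyl carries a trifluoromethyl group. C9 is also a ring atom. That ring has three carbons. Now the drawn changes. C9-N6 forms. C9-C4 breaks. N6-N7 breaks. C4-N6 rises to a double bond. The chain on the right reads C9, N6, C4, O2, and the amine stands alone.

The step drawn here, read from left to right, is a Curtius-type rearrangement of an N-acyl aminimide, the carbon group passing from the acyl carbon to nitrogen as the tertiary amine leaves.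

What do I need to know? How high is the climb through this saddle point? From which minimum is it counted? What does another level give on the same geometries? What does a continuum medium do to the number?

I need common ground before any energy. The setting, unless another is named: electronic energy, ωB97M-V/def2-TZVP//B3LYP-D3(BJ)/def2-SVP, the gas phase, with a barrier measured from the reactant at its lowest located minimum. The climb comes out as a 43.1 kcal/mol barrier at ωB97M-V/def2-TZVP//B3LYP-D3(BJ)/def2-SVP in the gas phase, in electronic energy, above the reactant at its lowest located minimum.

Now the starting point. The reactant is a single molecule, with no partner to separate from. The path has a zero of its own, the minimum at its reactant end. That zero carries a 43.2 kcal/mol barrier at ωB97M-V/def2-TZVP//B3LYP-D3(BJ)/def2-SVP in the gas phase, in electronic energy, above the minimum at the reactant end of the path.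

Now the level. I keep the geometries and change the method. On the geometries optimised at B3LYP-D3(BJ)/def2-SVP, the saddle point's and those of the minima on both sides, the barrier in electronic energy above the reactant at its lowest located minimum in the gas phase comes to 39.3 kcal/mol at B3LYP-D3(BJ)/def2-SVP, 37.1 kcal/mol at B3LYP-D3(BJ)/6-31G(d), 44.2 kcal/mol at M06-2X/6-311+G(d,p), 40.8 kcal/mol at PBE0-D3(BJ)/def2-TZVP and 43.1 kcal/mol at ωB97M-V/def2-TZVP. Each of those can stand against the level of the geometry itself. I take them in turn. Keeping the functional, going from B3LYP-D3(BJ)/def2-SVP to B3LYP-D3(BJ)/6-31G(d)//B3LYP-D3(BJ)/def2-SVP, in electronic energy in the gas phase, lowers the barrier, counted from the reactant at its lowest located minimum, by 2.2 kcal/mol. With another functional and another basis, going from B3LYP-D3(BJ)/def2-SVP to M06-2X/6-311+G(d,p)//B3LYP-D3(BJ)/def2-SVP, in electronic energy in the gas phase, raises the barrier, counted from the reactant at its lowest located minimum, by 4.9 kcal/mol. With a third pairing, going from B3LYP-D3(BJ)/def2-SVP to PBE0-D3(BJ)/def2-TZVP//B3LYP-D3(BJ)/def2-SVP, in electronic energy in the gas phase, raises the barrier, counted from the reactant at its lowest located minimum, by 1.5 kcal/mol.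

The medium comes last. Four continuum settings remain, two for each solvent. For the first solvent, the barrier, counted from the reactant at its lowest located minimum, rises by 5.4 kcal/mol on the way from the gas phase into a conductor-like polarizable continuum model of acetonitrile, at B3LYP-D3(BJ)/def2-SVP, in electronic energy. With its second model, the barrier, counted from the reactant at its lowest located minimum, rises by 5.3 kcal/mol on the way from the gas phase into the SMD (solvation model based on density) continuum model of acetonitrile, at B3LYP-D3(BJ)/def2-SVP, in electronic energy. For the other solvent, the barrier, counted from the reactant at its lowest located minimum, rises by 3.0 kcal/mol on the way from the gas phase into a conductor-like polarizable continuum model of toluene, at B3LYP-D3(BJ)/def2-SVP, in electronic energy. With its second model, the barrier, counted from the reactant at its lowest located minimum, rises by 2.3 kcal/mol on the way from the gas phase into the SMD (solvation model based on density) continuum model of toluene, at B3LYP-D3(BJ)/def2-SVP, in electronic energy.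

Where does the step lead? The step has a reaction energy of -11.9 kcal/mol at ωB97M-V/def2-TZVP//B3LYP-D3(BJ)/def2-SVP in the gas phase, in electronic energy, between the minima at the two ends of the path. It shows a reaction energy of -16.8 kcal/mol at B3LYP-D3(BJ)/def2-SVP in the gas phase, in electronic energy, between the minima at the two ends of the path.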